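I start with the frontier orbitals of the two molecules. Partner A is `[N-:8]=[N+:9]=[N:1]c1cccc(Cl)c1`, which bears N1, N8 and N9, and partner B is `[CH:4]#[C:5]CC(F)F`, which bears C4 and C5. For the azide I note the HOMO of partner A at -6.6 eV at B3LYP-D3(BJ)/def2-SVP and the LUMO of partner A at -1.4 eV at B3LYP-D3(BJ)/def2-SVP. For the alkyne I note the HOMO of partner B at -7.8 eV at B3LYP-D3(BJ)/def2-SVP and the LUMO of partner B at 0.7 eV at B3LYP-D3(BJ)/def2-SVP. Which crossing of filled and empty orbital has the narrower gap? The gap from the HOMO of partner A to the LUMO of partner B at B3LYP-D3(BJ)/def2-SVP, 7.2 eV, is larger than the gap from the HOMO of partner B to the LUMO of partner A at B3LYP-D3(BJ)/def2-SVP, 6.4 eV. I take that and move on to the drawing.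

Here is the step: `Clc1cccc([N:1]=[N+:9]=[N-:8])c1.FC(F)C[C:5]#[CH:4]>>FC(F)C[c:5]1[n:8][n:9][n:1](-c2cccc(Cl)c2)[cH:4]1`.

As drawn, from left to right, this step is a 1,3-dipolar cycloaddition of an azide to an alkyne.

Now I go through the atoms one at a time. N1 carries the aryl ring, and that ring bears a chlorine. N9 is the middle atom of the azide chain. N8 is its far end. C4 is the alkyne carbon with the hydrogen. C5 carries the two-carbon chain that ends in two fluorines. Two bonds form: N1-C4 and N8-C5. The drawing marks no bond as broken. The product holds a five-membered ring with three nitrogens and two carbons.

That leaves my questions. How long are the new bonds at the saddle point? How far has each one come? How high is the climb, and where does the step end?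

I go to the saddle point. The optimised structure has N1-C4 at 2.20 Å and N8-C5 at 2.16 Å at the transition state. For scale, I set beside these N1-C4 measuring 1.36 Å at the product end of the path and N8-C5 measuring 1.37 Å.

Next I need bond orders and charges. Charges are IAO charges and bond orders are Wiberg bond orders in the IAO basis, at B3LYP-D3(BJ)/def2-SVP. The two new bonds show an N1-C4 bond order of 0.27 at the transition state and an N8-C5 bond order of 0.30. N1-C4 has made 22% of its change in bond order, and N8-C5 has made 23% of its change in bond order. Which of the two has come further? At the transition state, N8-C5 and N1-C4 are about equally far along.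

What about the bonds already present in each partner? The saddle point has an N9-N8 bond order of 2.10 at the transition state and a C4-C5 bond order of 2.53.

Now I check the charge on the atoms of one new bond. The path starts with N1 with a charge of -0.24 e at the reactant end of the path and arrives at N1 with a charge of -0.17 e at the transition state. Its partner atom starts with C4 with a charge of -0.22 e at the reactant end of the path and arrives at C4 with a charge of -0.17 e at the transition state.

Where does this point lie between the two ends? The saddle point is early. I also want the shape of the whole path. Along the path the bonds change in one stage.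

Now the energies. What follows is electronic energy at ωB97M-V/def2-TZVP on geometries from B3LYP-D3(BJ)/def2-SVP in the gas phase, with each barrier counted from the complex of the two partners, wherever nothing else is named. For the climb, the calculation gives a 23.9 kcal/mol barrier above the complex of the two partners, in electronic energy at ωB97M-V/def2-TZVP//B3LYP-D3(BJ)/def2-SVP in the gas phase. Where does the step end? I finish with a reaction energy that comes to -69.0 kcal/mol between the minima at the two ends of the path, in electronic energy at ωB97M-V/def2-TZVP//B3LYP-D3(BJ)/def2-SVP in the gas phase.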